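Let us draw it on the board and take the first look that anyone gets: `[H]/[N:5]=[CH:9]/[CH:8]=[CH:2]\[CH:3]=O>>O=[C:3]=[CH:2][CH:8]1[NH:5][CH2:9]1`.

The forecaster thought of a single concerted motion along a conjugated chain, with an imine at one end and an aldehyde at the other. We can read the bookkeeping off the drawing. C9-H3 and C8-N5 form, and C3-H3 breaks. C3-C2 rises to a double bond, while C2-C8 and C9-N5 each drop to a single bond. The right-hand side carries a ketene on a three-membered ring of C8, N5 and C9.

The forecaster reasoned that this step should be costly. It reasoned that the hydrogen would have to cross the whole chain, that the curled geometry would sacrifice conjugation, and that a three-membered ring would have to form on top of that. The forecaster judged that a ketene paired with an aziridine would lie uphill of the conjugated reactant. The forecaster reasoned that these costs should all land on one barrier. It concluded that an uphill step of this kind should have a late transition state. The hydrogen was expected to stand closer to its destination than to its origin, with C3-H3 stretched and C9-H3 already short.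

Now we turn to the energies. Barriers are counted from the minimum at the reactant end of the path; unless something else is named they are given in electronic energy, in the gas phase, at B3LYP-D3(BJ)/def2-SVP. For the two ends of the path we have a reaction energy in electronic energy between the minima at the two ends of the path at B3LYP-D3(BJ)/def2-SVP in the gas phase that comes to 16.7 kcal/mol. On the climb itself, we begin with a barrier in electronic energy above the minimum at the reactant end of the path at M06-2X/def2-TZVP//B3LYP-D3(BJ)/def2-SVP in the gas phase that comes to 75.6 kcal/mol. Beside it we write a barrier in electronic energy above the minimum at the reactant end of the path at ωB97M-V/def2-TZVP//B3LYP-D3(BJ)/def2-SVP in the gas phase that comes to 75.3 kcal/mol. The level that supplied the structures yields a barrier in electronic energy above the minimum at the reactant end of the path at B3LYP-D3(BJ)/def2-SVP in the gas phase that comes to 70.1 kcal/mol. The blind forecast of 62.0 kcal/mol for the barrier in electronic energy above the minimum at the reactant end of the path at B3LYP-D3(BJ)/def2-SVP in the gas phase lies 8.1 kcal/mol under the calculated value.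

Let us follow the hydrogen along the path. The departing side shows C3-H3 at 1.11 Å at the reactant end of the path, then C3-H3 at 1.57 Å at the transition state. The forecast of 1.50 Å for C3-H3 is 0.07 Å shorter than the calculated value and counts as a hit. On the arrival side we have C9-H3 at 1.10 Å at the product end of the path, then C9-H3 at 1.28 Å at the transition state. The forecast of 1.30 Å for C9-H3 is 0.02 Å longer than the calculated value and counts as a hit. The ring bond shows C8-N5 at 1.99 Å, then C8-N5 at 1.47 Å at the product end of the path.

We move from distances to bonding, and the bond orders are of Wiberg's kind, in the IAO basis and the charges are IAO charges. The two bonds to the hydrogen show a bond order of 0.61 for C9-H3 at the transition state and a bond order of 0.28 for C3-H3. Around the nitrogen we write a bond order of 0.43 for C8-N5 and a bond order of 1.30 for C9-N5. Along the chain stand a bond order of 1.34 for C3-C2 and a bond order of 1.40 for C2-C8.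

What about the charges on the atoms in motion? The travelling hydrogen appears as H3 with a charge of 0.12 e at the reactant end of the path, then H3 with a charge of 0.05 e at the transition state. At the nitrogen we find N5 with a charge of -0.40 e at the reactant end of the path, then N5 with a charge of -0.50 e at the transition state. The carbon it bonds to appears as C8 with a charge of -0.13 e at the reactant end of the path, then C8 with a charge of -0.01 e at the transition state.

How far has each bond come? C3-H3 has made 68% of its change in bond order, and C9-H3 has made 64% of its change in bond order. C8-N5 has made 43% of its change in bond order. The path runs in one stage. On average the three forming and breaking bonds stand at 58% of their change in bond order at the transition state. The blind forecast that the transition state would be late does not hold: this is a central transition state.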